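Take the drawing first, since it is the one thing here that needs no trust: `N#C[C:5]1=[CH:8]C[CH:3]=[CH:4]1.COC[C:9](C)=[S:6]>>COC[C@:9]1(C)[C@@H:3]2C[C@@H:8]([C:5](C#N)=[CH:4]2)[S:6]1`. The five-membered ring carries a cyano group on C5, and C5 is bonded to C8, one of the two ring carbons that take up a new bond. The other such carbon, C3, has C4 and the ring methylene as neighbours. On the other partner, the thiocarbonyl carbon C9 bears a methyl group and a methoxymethyl group, and S6 is doubly bonded to it. Two bonds form, C3-C9 and C8-S6. C3-C4, C5-C8 and C9-S6 each drop to a single bond, and C4-C5 rises to a double bond.

As drawn, from left to right, this step is a hetero-Diels-Alder reaction of a diene with a thiocarbonyl compound.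

What stands behind any number for this step? First a geometry: the saddle point and the minima on both sides were optimised at B3LYP-D3(BJ)/def2-SVP, and every other level is a single point on those geometries. At that saddle point the reacting atoms form a ring of six atoms, and the shape is exo, with methoxymethyl as the reference group. That leaves the questions a sceptic has to put. How high is the barrier? How much of that figure belongs to the level? Does the reaction energy differ from level to level as well?

One convention comes first: unless something else is named, an energy here is an electronic energy at B3LYP-D3(BJ)/def2-SVP in the gas phase and a barrier is counted from the separated molecules.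

What does leaving the geometry's own level do to the barrier? Set against B3LYP-D3(BJ)/def2-SVP, M06-2X/def2-TZVP//B3LYP-D3(BJ)/def2-SVP raises the barrier, counted from the separated molecules, by 5.8 kcal/mol; both barriers are in electronic energy in the gas phase. And the next level, with another name on it? Set against B3LYP-D3(BJ)/def2-SVP, ωB97X-D/6-311+G(d,p)//B3LYP-D3(BJ)/def2-SVP raises the barrier, counted from the separated molecules, by 7.7 kcal/mol; both barriers are in electronic energy in the gas phase. One level remains to be asked. Set against B3LYP-D3(BJ)/def2-SVP, ωB97X-D/def2-SVP//B3LYP-D3(BJ)/def2-SVP raises the barrier, counted from the separated molecules, by 5.8 kcal/mol; both barriers are in electronic energy in the gas phase.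

Those are differences, and a sceptic also wants the figures themselves. The starting figure is a barrier that comes to 3.7 kcal/mol above the separated molecules, in electronic energy at B3LYP-D3(BJ)/def2-SVP in the gas phase. The first single point yields a barrier that comes to 9.5 kcal/mol above the separated molecules, in electronic energy at M06-2X/def2-TZVP//B3LYP-D3(BJ)/def2-SVP in the gas phase. The second brings a barrier that comes to 11.4 kcal/mol above the separated molecules, in electronic energy at ωB97X-D/6-311+G(d,p)//B3LYP-D3(BJ)/def2-SVP in the gas phase. The third comes out as a barrier that comes to 9.5 kcal/mol above the separated molecules, in electronic energy at ωB97X-D/def2-SVP//B3LYP-D3(BJ)/def2-SVP in the gas phase.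

What about the two ends of the path, then? The geometry's own level yields a -28.9 kcal/mol reaction energy between the separate, relaxed molecules of the two sides, in electronic energy at B3LYP-D3(BJ)/def2-SVP in the gas phase. Next stands a -28.1 kcal/mol reaction energy between the separate, relaxed molecules of the two sides, in electronic energy at M06-2X/def2-TZVP//B3LYP-D3(BJ)/def2-SVP in the gas phase. The following single point gives a -28.9 kcal/mol reaction energy between the separate, relaxed molecules of the two sides, in electronic energy at ωB97X-D/6-311+G(d,p)//B3LYP-D3(BJ)/def2-SVP in the gas phase. The remaining one comes out as a -32.4 kcal/mol reaction energy between the separate, relaxed molecules of the two sides, in electronic energy at ωB97X-D/def2-SVP//B3LYP-D3(BJ)/def2-SVP in the gas phase.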